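`C[S@:7](=O)c1ccco1.C[C:2](=[O:5])[O:3][OH:4]`

S7-O4 and H4-O5 have to form and O4-H4 and O4-O3 have to break in this reaction: `C[S@:7](=O)c1ccco1.C[C:2](=[O:5])[O:3][OH:4]>>C[S@:7](=O)(c1ccco1)=[O:4].C[C:2]([OH:5])=[O:3]`. As drawn, from left to right, this step is an oxidation of a sulfoxide to a sulfone by a peracid. The barrier is computed for the neutral sulfoxide and the neutral peracid in the gas phase, so it gives no rate, and this step alone does not show how a sulfoxide compares with its sulfide. The sulfoxide has a sulfur atom, S7, carrying a methyl group, one oxygen and a furan ring, joined through the ring carbon next to the ring oxygen. Its sulfur is drawn as a stereocentre. The peracid is peracetic acid: C2 bears a methyl group, a double bond to O5 and a single bond to O3, and O3 is joined to O4, which carries H4. The peroxide link O4-O3 breaks, and O4 passes to sulfur as S7-O4 forms. O4 also gives up its hydrogen: O4-H4 breaks and H4-O5 forms, on the carbonyl oxygen of the same molecule. Across C2, the bond C2-O5 drops to a single bond and O3-C2 rises to a double bond. The new sulfone has two oxygens on S7; the other product is acetic acid, with the former H4 now on O5. On geometries from B3LYP-D3(BJ)/def2-SVP throughout: electronic energies in the gas phase, with barriers from the separated molecules. The barrier of this step: 7.7 kcal/mol at B3LYP-D3(BJ)/def2-SVP; 8.6 kcal/mol at B3LYP-D3(BJ)/def2-TZVP; the move, +0.9 kcal/mol. Eight of ten of the 44 steps of its class computed alike show a move between +0.3 kcal/mol and +1.9 kcal/mol, with a median of +1.0 kcal/mol: this step lies inside that span. A next step of this class computed alike: its barrier at B3LYP-D3(BJ)/def2-SVP plus the class's median, give or take 0.9 kcal/mol, is what to expect at B3LYP-D3(BJ)/def2-TZVP: it held in eight of ten or more of these steps. Left as it stands, this step's 7.7 kcal/mol at B3LYP-D3(BJ)/def2-SVP lies 0.9 kcal/mol from its barrier at B3LYP-D3(BJ)/def2-TZVP; the class's median added gives a sum of 8.7 kcal/mol, 0.1 kcal/mol away: within the allowance. The 44 steps counted do not include this step.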